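Reacting atoms first, as drawn in `COc1ccc([C@H:4]2[CH:11]=[CH:6][CH2:5][CH:9]=[CH:8]2)cc1>>COc1ccc(-[c:4]2[cH:11][cH:6][cH:5][cH:9][cH:8]2)cc1.[H][H]`: C4 carries H4 and a para-methoxyphenyl ring, and C5 carries H5 and one further hydrogen. The step drawn here, read from left to right, is a loss of dihydrogen from a cyclohexa-1,4-diene to an arene. Notes to self: the central ring of the reactant has six carbons, and the aryl group sits on one of its two saturated carbons. C4 has the alkene carbons C11 and C8 as ring neighbours, and C5 has the alkene carbons C6 and C9. C11-C6 and C9-C8 are the drawn double bonds, and C4 and C5 lie opposite each other in the ring. On the product side stand `COc1ccc(-[c:4]2[cH:11][cH:6][cH:5][cH:9][cH:8]2)cc1`, a biaryl whose methoxy group is para to the bond between its two rings, and `[H][H]`, one molecule of dihydrogen. H4-C4 and C5-H5 break, and H4-H5 is the one new bond, joining the hydrogens from those opposite ring carbons. In the new arene ring, C4 holds the aryl group and no hydrogen, while C5 holds a single hydrogen. C4-C11, C4-C8, C6-C5 and C5-C9, drawn single in the reactant, gain double-bond character; C11-C6 and C9-C8 are arene ring bonds on the product side. The energies are electronic, in the gas phase; both levels are run on one set of geometries, from B3LYP-D3(BJ)/def2-SVP; a reaction energy is the difference between the separate, relaxed molecules of the two sides. From B3LYP-D3(BJ)/def2-SVP to ωB97M-V/def2-TZVP this step's reaction energy goes from -5.6 kcal/mol to -2.0 kcal/mol: a shift of +3.6 kcal/mol. For this class (117 counted steps), the shift has a median of +2.7 kcal/mol, eight of ten from +2.3 kcal/mol to +3.5 kcal/mol; this step is among those counted and lies over that span. As to a further step of the class, the reaction energy at ωB97M-V/def2-TZVP is estimated as the one at B3LYP-D3(BJ)/def2-SVP plus 2.7 kcal/mol; the margin is 0.8 kcal/mol, that span's farthest reach from its median; the margin is on the shift between the two levels alone, not on how accurate either level is. On this step: -5.6 kcal/mol plus 2.7 kcal/mol gives -2.9 kcal/mol; the calculation at ωB97M-V/def2-TZVP has -2.0 kcal/mol, a gap of 0.9 kcal/mol, outside the margin.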